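`C[Se@@:4](=[O:7])[CH2:2]/[CH:3]=[CH:5]/c1ccoc1`

Se4 carries a methyl group and the oxygen O7, and it is also bonded to the methylene carbon C2. Next to C2 stands C3, which is double-bonded to C5, and C5 carries a furan ring. What does the step do to this chain? The reaction as drawn is `C[Se@@:4](=[O:7])[CH2:2]/[CH:3]=[CH:5]/c1ccoc1>>C[Se:4][O:7][C@@H:5](c1ccoc1)[CH:3]=[CH2:2]`. As drawn, from left to right, this step is a [2,3]-sigmatropic rearrangement of an allylic sulfoxide or selenoxide (the Mislow-Evans type).

Which bonds change? C5-O7 forms and C2-Se4 breaks. C3-C2 rises to a double bond, and C5-C3 drops to a single bond. Se4-O7 drops to a single bond as well. At the transition state the reacting atoms form a ring of five atoms.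

How much should this cost? The forecaster reasoned that a concerted pericyclic shift would need no charged intermediate. It thought that the polarized oxygen and the weak selenium-carbon bond would make the reorganization cheap. The forecaster expected the furan ring on C5 to ease the climb somewhat. It argued that the long bonds of selenium would make the cyclic geometry easy to reach.

And how far downhill should the step go? The forecaster reasoned that swapping the selenium-oxygen double bond and a selenium-carbon bond for a selenium-oxygen single bond and a carbon-oxygen single bond would release energy. It expected the lost conjugation between alkene and furan ring to work against that trade. It concluded that the balance would stay downhill.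

How high is the barrier once a number is attached? Barriers are counted from the reactant at its lowest located minimum; unless something else is named they are given in electronic energy, in the gas phase, at ωB97M-V/def2-TZVP//B3LYP-D3(BJ)/def2-SVP. For this saddle point the calculation gives a barrier in electronic energy above the reactant at its lowest located minimum at ωB97M-V/def2-TZVP//B3LYP-D3(BJ)/def2-SVP in the gas phase that comes to 16.5 kcal/mol. The blind forecast of 12.0 kcal/mol for the barrier in electronic energy above the reactant at its lowest located minimum at ωB97M-V/def2-TZVP//B3LYP-D3(BJ)/def2-SVP in the gas phase was 4.5 kcal/mol too low.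

From where can the count begin? The lowest minimum of the reactant is one start, and the minimum at the reactant end of the path is another. That second start yields a barrier in electronic energy above the minimum at the reactant end of the path at ωB97M-V/def2-TZVP//B3LYP-D3(BJ)/def2-SVP in the gas phase that comes to 16.5 kcal/mol.

What does the level of theory do to the count? Keeping the structures of the saddle point and of the minima on both sides as B3LYP-D3(BJ)/def2-SVP gave them, the barrier in electronic energy above the reactant at its lowest located minimum in the gas phase is 8.5 kcal/mol at B3LYP-D3(BJ)/def2-SVP, 8.7 kcal/mol at B3LYP-D3(BJ)/6-31G(d), 10.9 kcal/mol at B3LYP-D3(BJ)/def2-TZVP, 17.0 kcal/mol at M06-2X/def2-TZVP and 16.5 kcal/mol at ωB97M-V/def2-TZVP. Each of the other levels can be set beside the one that made the geometries. Set against B3LYP-D3(BJ)/def2-SVP, B3LYP-D3(BJ)/6-31G(d)//B3LYP-D3(BJ)/def2-SVP moves the barrier, counted from the reactant at its lowest located minimum, by 0.2 kcal/mol, which counts as about the same, both in electronic energy in the gas phase. Next, set against B3LYP-D3(BJ)/def2-SVP, B3LYP-D3(BJ)/def2-TZVP//B3LYP-D3(BJ)/def2-SVP raises the barrier, counted from the reactant at its lowest located minimum, by 2.4 kcal/mol, both in electronic energy in the gas phase. Then, set against B3LYP-D3(BJ)/def2-SVP, M06-2X/def2-TZVP//B3LYP-D3(BJ)/def2-SVP raises the barrier, counted from the reactant at its lowest located minimum, by 8.5 kcal/mol, both in electronic energy in the gas phase.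

Where does the step lead? The path ends with a reaction energy of -10.8 kcal/mol in electronic energy between the minima at the two ends of the path at ωB97M-V/def2-TZVP//B3LYP-D3(BJ)/def2-SVP in the gas phase. The step shows a reaction energy of -10.8 kcal/mol in electronic energy between the separate, relaxed molecules of the two sides at ωB97M-V/def2-TZVP//B3LYP-D3(BJ)/def2-SVP in the gas phase. The calculation also holds a reaction energy of -11.9 kcal/mol in electronic energy between the minima at the two ends of the path at B3LYP-D3(BJ)/def2-SVP in the gas phase. The blind forecast of -10.0 kcal/mol for the reaction energy in electronic energy between the separate, relaxed molecules of the two sides at ωB97M-V/def2-TZVP//B3LYP-D3(BJ)/def2-SVP in the gas phase was 0.8 kcal/mol too high, which counts as a hit.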